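`CC(C)[C:3]([C:6]1=[C:8]([CH3:2])CCCC1)=[O:9]`

The bonds to be made and broken are H2-O9, which forms, and H2-C2, which breaks, in the step `CC(C)[C:3]([C:6]1=[C:8]([CH3:2])CCCC1)=[O:9]>>CC(C)/[C:3](=[C:6]1\CCCC[C:8]1=[CH2:2])[OH:9]`. The step drawn here, read from left to right, is a [1,5] sigmatropic shift of hydrogen from a methyl group, cis to the carbonyl group, to the oxygen of an enone or enal, giving a dienol.

The ring in both drawings is six-membered, and an isopropyl group stands on the carbon outside it in both. On the left, C2 is the methyl carbon attached to the ring carbon C8, and H2 is one of its three hydrogens. C8 is joined by a double bond to its ring neighbour C6. C6 carries the carbonyl carbon C3, which is double-bonded to the oxygen O9. On the right, O9 carries the former H2 as a hydroxyl group, and C2 is a methylene end on C8. Read across the drawing, C2-C8 rises to a double bond, C8-C6 drops to a single bond, C6-C3 rises to a double bond and C3-O9 drops to a single bond. H2 thus passes from C2 to O9.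

Two things stay open in the drawing: how high the path climbs and where along it the transition state lies. The setting, unless another is named: electronic energy, B3LYP-D3(BJ)/def2-SVP, the gas phase, with a barrier measured from the minimum at the reactant end of the path. By bond order is meant the Wiberg bond order in the IAO basis.

How far is H2 from O9, and how far from C2, at the opening of the stretch? 1% into the stretch of the path in which the bonds change, the electronic energy at B3LYP-D3(BJ)/def2-SVP in the gas phase stands at 8.3 kcal/mol above the minimum at the reactant end of the path; H2-O9 is 1.87 Å long (bond order 0.04), H2-C2 is 1.10 Å long (0.89).

The path then has to pass a transition state. Where does it lie? The transition state is reached at 47% of the stretch of the path in which the bonds change.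

How do H2-O9 and H2-C2 stand at that point? 47% into the stretch of the path in which the bonds change, the electronic energy at B3LYP-D3(BJ)/def2-SVP in the gas phase stands at 26.2 kcal/mol above the minimum at the reactant end of the path; H2-O9 is 1.24 Å long (bond order 0.42), H2-C2 is 1.39 Å long (0.43).

How much of the change in H2-O9 and H2-C2 has been made at the transition state? The two forming and breaking bonds have made 54% of their change in bond order at the transition state, on average: by that measure (under 40% early, over 60% late) it is central; where it lies on the way, in per cent of the stretch, is another measure. Along the path the bonds change in one stage.

How high is the climb to this transition state? The calculation gives a barrier of 26.2 kcal/mol above the minimum at the reactant end of the path, in electronic energy at B3LYP-D3(BJ)/def2-SVP in the gas phase. Beside it stands a barrier of 29.6 kcal/mol above the minimum at the reactant end of the path, in electronic energy at ωB97M-V/def2-TZVP//B3LYP-D3(BJ)/def2-SVP in the gas phase.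

How long are H2-O9 and H2-C2 near the close of the stretch? 95% into the stretch of the path in which the bonds change, the electronic energy at B3LYP-D3(BJ)/def2-SVP in the gas phase stands at 15.3 kcal/mol above the minimum at the reactant end of the path; H2-O9 is 0.98 Å long (bond order 0.75), H2-C2 is 1.83 Å long (0.08).

From the point at 95% of that stretch the energy has 4.3 kcal/mol yet to fall to the minimum at the product end of the path. The step as a whole has an 11.0 kcal/mol reaction energy between the minima at the two ends of the path, in electronic energy at B3LYP-D3(BJ)/def2-SVP in the gas phase.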